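The groups at the reacting atoms can be read from the drawn reaction, `Br[C:6]#[N+:9][O-:3].C/[CH:7]=[N:8]/C>>C[C@@H:7]1[O:3][N:9]=[C:6](Br)[N:8]1C`: C6 carries a bromine atom, C7 a methyl group and a hydrogen atom, and N8 a methyl group, while N9 stands between C6 and O3, and O3 is bonded to N9 alone. The step drawn here, read from left to right, is a 1,3-dipolar cycloaddition of a nitrile oxide to an imine. The nitrile oxide `[O-:3][N+:9]#[C:6]Br` is an open chain of three heavy reacting atoms with bromine at its carbon end. C6 is triply bonded to N9, N9 carries a formal positive charge, and O3, singly bonded to N9, carries a formal negative charge, which leaves the molecule neutral overall. The imine `C/[CH:7]=[N:8]/C` is a neutral open-chain molecule whose reacting bond is the double bond N8-C7, and N8 bears no hydrogen atom. Two bonds form: C6-N8 joins the carbon end of the nitrile oxide to the imine nitrogen, and O3-C7 joins its oxygen end to the imine carbon. N8-C7 drops to a single bond. C6-N9, triple as drawn, drops to a double bond. The bromine atom and both methyl groups stay on their atoms, and none of their bonds stands among those that change. At the saddle point of this step the reacting atoms form a ring of five atoms. The product `C[C@@H:7]1[O:3][N:9]=[C:6](Br)[N:8]1C` holds a new ring through O3, N9, C6, N8 and C7, with the bromine atom on C6, and C7 is drawn as a stereocentre of one configuration; N9 and O3 no longer carry formal charges. Both barriers are electronic energies in the gas phase, counted from the separated molecules, on geometries from B3LYP-D3(BJ)/def2-SVP. This step's barrier is 4.6 kcal/mol at B3LYP-D3(BJ)/def2-SVP and 6.4 kcal/mol at B3LYP-D3(BJ)/def2-TZVP: it moves by +1.8 kcal/mol. Among the 57 steps of its class computed alike the median move is +3.1 kcal/mol; between +2.1 kcal/mol and +4.2 kcal/mol lie eight of ten: this step lies under the lower end of that span. The barrier at B3LYP-D3(BJ)/def2-SVP with the class's median added came within 1.1 kcal/mol of the barrier at B3LYP-D3(BJ)/def2-TZVP in eight of ten or more of these steps: allow for as much on a next step of the class. On this step itself 4.6 kcal/mol with the median added gives 7.7 kcal/mol, 1.3 kcal/mol from the 6.4 kcal/mol at B3LYP-D3(BJ)/def2-TZVP: outside that allowance; with nothing added the two barriers lie 1.8 kcal/mol apart; this step is one of the 57 steps counted.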